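In the reactant `CN=[C:2]=[CH:7][OH:9]` the reacting atoms lie at one end of a cumulated chain. C2 is the central carbon, doubly bonded on one side to the nitrogen that carries the methyl group and on the other side to C7. C7 is the terminal carbon and bears two substituents: the hydrogen H7 and the hydroxyl oxygen O9. In the product `[H]/[O+:9]=[C-:7]\[CH:2]=N/C` the former H7 stands on C2, C7 carries no hydrogen and is drawn with a negative formal charge, and O9 is drawn with a positive formal charge. As drawn, C2-H7 forms and C7-H7 breaks. C7-C2 drops to a single bond, and C7-O9 rises to a double bond. C2, C7 and H7 make up a ring of three atoms at the transition state.

What would one expect from these structures alone? The forecaster reasoned that the hydrogen would bridge C7 and C2 in a tight arrangement, so that the shift should run in one concerted stage. It reasoned that the product should lie above the reactant, and that the transition state should therefore be late. The forecaster pictured the hydrogen pulling away from C7 at the start, with the contact to C2 expected to tighten only afterwards. The forecaster thought that O9 would ease the departure of the hydrogen. It argued that the change demanded of the central carbon and the disruption of the cumulated system should still keep the barrier high.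

Two conventions precede the numbers. For the bonds, charges are IAO charges and bond orders are Wiberg bond orders in the IAO basis. For the energies, what follows is electronic energy at B3LYP-D3(BJ)/def2-SVP in the gas phase wherever nothing else is named, with each barrier counted from the minimum at the reactant end of the path.

The path is followed from the reactant end, and the thing to look at is where H7 stands between its two carbons. The calculation gives an opening point: at 7% of the stretch of the path in which the bonds change the electronic energy at B3LYP-D3(BJ)/def2-SVP in the gas phase is 27.3 kcal/mol above the minimum at the reactant end of the path, with C2-H7 at 1.75 Å (bond order 0.06), C7-H7 at 1.14 Å (0.84). Where along this stretch does each bond to hydrogen reach its midpoint? By the calculation, C7-H7 is half changed at 41% of the stretch of the path in which the bonds change, and C2-H7 is half changed at 45% of that stretch. On the sequence of the two, the blind forecast that C7-H7 would change before C2-H7 along the path stays open: the calculation does not settle it.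

The next question is where the top of the path lies. According to the calculation, the transition state comes at 49% of the stretch of the path in which the bonds change. On its position, the blind forecast that the transition state would be late does not hold: judged by how far the bond changes have come, the transition state is central. The calculation gives for the height of this point a barrier of 54.6 kcal/mol in electronic energy above the minimum at the reactant end of the path at B3LYP-D3(BJ)/def2-SVP in the gas phase. A single-point energy on the same geometries gives a barrier of 54.6 kcal/mol in electronic energy above the minimum at the reactant end of the path at ωB97M-V/def2-TZVP//B3LYP-D3(BJ)/def2-SVP in the gas phase. On the height, the blind forecast of 58.0 kcal/mol for the barrier in electronic energy above the minimum at the reactant end of the path at B3LYP-D3(BJ)/def2-SVP in the gas phase came out 3.4 kcal/mol too high.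

Beyond the top, the same two distances and the energy remain to be inspected at the product end of the stretch. There the calculation finds that at 99% of the stretch of the path in which the bonds change the electronic energy at B3LYP-D3(BJ)/def2-SVP in the gas phase is 45.6 kcal/mol above the minimum at the reactant end of the path, with C2-H7 at 1.13 Å (bond order 0.84), C7-H7 at 1.93 Å (0.06). As to the shape of the whole path, the blind forecast that the path would run in one stage holds: the path has a single stage.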